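`O=[c:4]1[o:8][c:9](-c2ccc(-c3ccccn3)o2)[n:1][s:7]1`

Notes to self, reacting atoms as drawn: C9 carries a furan ring through the furan carbon next to its oxygen, the furan's other carbon next to oxygen bears a pyridine ring, joined at the carbon beside the pyridine nitrogen, and C4 carries a carbonyl oxygen: `O=[c:4]1[o:8][c:9](-c2ccc(-c3ccccn3)o2)[n:1][s:7]1>>O=[C:4]=[O:8].c1ccc(-c2ccc([C:9]#[N+:1][S-:7])o2)nc1`. The step drawn here, read from left to right, is a loss of carbon dioxide from a 1,3,4-oxathiazol-2-one to a nitrile sulfide.

The reactant is one neutral molecule with three rings in a chain: a five-membered heterocycle, the furan and the pyridine. Going round the heterocycle once, C4 is bonded to S7 and O8, O8 to C9, C9 to N1, and N1 to S7. C9 has no hydrogen: its neighbours are N1, O8 and the furan carbon. S7 has only C4 and N1 as neighbours, and C4 has S7, O8 and the carbonyl oxygen.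

The product side has two molecules. One is carbon dioxide, with C4 double-bonded to both O8 and the carbonyl oxygen. The other is the nitrile sulfide, an open chain of C9, N1 and S7 on the furan, with a triple bond between C9 and N1, a formal positive charge on N1 and a formal negative charge on S7, the end atom of the chain.

Two bonds break: C9-O8 and S7-C4. No pair of atoms that stands unbonded in the reactant is bonded on the product side. C4-O8 rises to a double bond, and C9-N1 is drawn as a triple bond in the product.

The geometries come from B3LYP-D3(BJ)/def2-SVP and stay the same at both levels; the comparison is of electronic energies in the gas phase; reaction energies are differences between the separate, relaxed molecules of the two sides. For this step the calculation gives a reaction energy of 13.1 kcal/mol at B3LYP-D3(BJ)/def2-SVP and of 10.9 kcal/mol at B3LYP-D3(BJ)/def2-TZVP: a shift of -2.2 kcal/mol. Within the class, over 261 counted steps, the median shift is -2.9 kcal/mol, with eight of ten between -3.2 kcal/mol and -2.2 kcal/mol; this step, one of those counted, lies at the upper end of that span. With a further step of this class in hand, the class's rule gives its reaction energy at B3LYP-D3(BJ)/def2-TZVP as the one at B3LYP-D3(BJ)/def2-SVP less 2.9 kcal/mol, usually to within 0.7 kcal/mol (how far the span above reaches from its median); that margin is on the change of level alone. Applied to this step, the rule turns 13.1 kcal/mol into 10.2 kcal/mol (less 2.9 kcal/mol); the calculation at B3LYP-D3(BJ)/def2-TZVP has 10.9 kcal/mol, 0.7 kcal/mol away, inside the margin.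

How often such an estimate holds was counted on some computed cases of the class; for further cases it may hold less often.

This step's reaction energy is better taken from ωB97M-V/def2-TZVP, which on the same geometries gives +21.9 kcal/mol.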